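The bonds to be broken in `CC(=O)O[C:8]1=[CH:2][C@@H:1](C)[N:9]=[N:4][CH2:3]1>>CC(=O)O[C:8](/[CH:2]=[CH:1]\C)=[CH2:3].[N:9]#[N:4]` are C1-N9 and C3-N4. The starting material is a six-membered ring with two nitrogens side by side, joined by a double bond, and with a carbon-carbon double bond across the ring from them. C1 carries a methyl group and one hydrogen, is a stereocentre and is bonded to N9. C3 is a plain methylene, bonded to N4. Between these two carbons lie C2, with one hydrogen, and C8, which carries an acetate group through its oxygen; C2 and C8 share the ring's carbon-carbon double bond. When both bonds are gone, N4 and N9 leave as dinitrogen, a separate molecule with a triple bond between them. The four ring carbons remain as an open chain with two double bonds: C1-C2 rises to a double bond, C8-C3 rises to a double bond, and C2-C8 drops to a single bond. The new double bond at C1 is drawn in the (Z) form, with the methyl group on C1 and C8 on the same side of it, and C1 is a stereocentre no more. C3 ends as a methylene end of the chain.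

A card (a summary in numbers, counted over reactions of one class) of this reaction's class rests on 48 reactions that we have computed ourselves; each is, as drawn, a retro-Diels-Alder loss of dinitrogen from a 3,6-dihydropyridazine to a diene; all of them start from a 3,6-dihydropyridazine with groups beside nitrogen and on the double bond; of each the card counts the path that forms the new stereogenic double bond in the (Z) form. All energies here are electronic, at ωB97M-V/def2-TZVP//B3LYP-D3(BJ)/def2-SVP in the gas phase, and a barrier is measured from the minimum at the reactant end of the path. With 14.0 kcal/mol as their median, eight of ten of the card's barriers fall between 11.0 kcal/mol and 16.7 kcal/mol. With each member left out in turn, the median of the others misses its barrier by 2.1 kcal/mol on the mean and comes within two kcal/mol for 40% of them. This reaction's own estimate, made without it, is 14.0 kcal/mol. Computed for this reaction itself, the barrier is 16.5 kcal/mol. This reaction's barrier falls inside the span of eight of ten of the card's barriers. The estimate is 2.5 kcal/mol too low; this miss is about as large as the card's mean error, 2.1 kcal/mol. Of the two breaking bonds the card counts, in each reaction, the shorter and the longer; at the saddle point, in eight of ten of the card's reactions the shorter breaking bond (C1-N9 here) measures between 1.71 Å and 1.84 Å; the card's estimate is 1.80 Å, the calculated length 1.84 Å; in eight of ten of the card's reactions the longer breaking bond (C3-N4 here) measures between 1.85 Å and 1.97 Å; the card's estimate is 1.88 Å, the calculated length 1.88 Å.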